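Start with what hangs on or next to the reacting atoms in `Cl[C:9]1=[CH:6][CH2:8][N:7]=[N:1][C@@H:3]1c1ccccc1`. C3 carries the phenyl group and one hydrogen, it is a stereocentre, and it is bonded to N1 on one side and to C9 on the other. C9 carries the chlorine and is joined by a double bond to C6, which has one hydrogen. C8 is a methylene group between C6 and N7. N1 and N7 are joined by a double bond and carry nothing else. Count round the ring: C3, C9, C6, C8, N7, N1, six atoms in all, with two double bonds in it.

The whole reaction as drawn: `Cl[C:9]1=[CH:6][CH2:8][N:7]=[N:1][C@@H:3]1c1ccccc1>>Cl/[C:9]([CH:6]=[CH2:8])=[CH:3]/c1ccccc1.[N:7]#[N:1]`. The two nitrogens leave as a molecule of their own, `N#N`, and the six-membered ring is gone. What stays behind is the open diene `C=C/C(Cl)=C\c1ccccc1`.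

Now the bookkeeping. Two bonds break, C8-N7 and C3-N1, one at each end of the nitrogen pair. The two carbons losing nitrogen differ: C3 bears the phenyl group and has the chlorine-bearing C9 next to it, while C8 bears only hydrogens and has C6 next to it. No new pair of atoms gets joined here. C8-C6 rises to a double bond, and C9-C3 rises to a double bond. C6-C9 drops to a single bond. N1-N7 rises to a triple bond. The phenyl group stays on C3 and the chlorine stays on C9. C3 is a stereocentre in the ring and a carbon of a double bond in the diene. In the diene, C8 is the bare methylene end and C3 is the phenyl-bearing end.

How high is the saddle point between the ring and these two products?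

Energies are electronic, at B3LYP-D3(BJ)/def2-SVP; the barrier is counted from the minimum at the reactant end of the path; each number in a solvent rests on single points at the gas-phase geometries and is set against the gas phase; 0.5 kcal/mol or less counts as about the same. The calculation gives this step a barrier of 9.4 kcal/mol in the gas phase. In acetonitrile the conductor-like model raises the barrier by 2.0 kcal/mol and SMD raises it by 2.6 kcal/mol. In toluene the conductor-like model raises the barrier by 1.1 kcal/mol and SMD raises it by 1.4 kcal/mol. Acetonitrile leaves the barrier 0.9 kcal/mol above where toluene leaves it, both in the conductor-like model. The charges are IAO charges. The labelled atoms are the ring atoms as drawn, C3, C9, C6, C8, N7 and N1: C8-N7 and C3-N1 break, C8-C6 and C9-C3 rise to double bonds, C6-C9 drops to a single bond, and N1-N7 rises to a triple bond. The labelled atoms bear about as much charge, whatever its sign, at the transition state as at the reactant end of the path. Take 100 steps computed alike whose labelled atoms bear about as much charge, signs aside, at the transition state: acetonitrile in the conductor-like model lowers the barrier in 54 of them, leaves it about the same in 33 and raises it in 13; this step is among the 13 with the higher barrier; in SMD acetonitrile raises this step's barrier.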